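How close can someone come to the barrier and the transition state of this step with nothing but the drawn structures?

It helps to begin with what the forecaster could see and what stayed hidden from it. It had the two molecules, the product, the bonds that change, the level and the medium, and it had no number of the calculation. So let us look at the same things. The step as drawn is `COC(=O)[c:1]1o[cH:5][cH:4][cH:6]1.N#Cc1cccc([CH:8]=[O:2])c1>>COC(=O)[C@@:1]12O[C@@H:5]([CH:4]=[CH:6]1)[C@@H:8](c1cccc(C#N)c1)[O:2]2`.

As drawn, from left to right, this step is a hetero-Diels-Alder reaction of a diene with a heterodienophile.

Partner A is `COC(=O)[c:1]1[cH:6][cH:4][cH:5]o1`, which bears C1, C4, C5 and C6, and partner B is `N#Cc1cccc([CH:8]=[O:2])c1`, which bears O2 and C8.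

Read the drawing slowly. Partner A has a five-membered ring of C1, C6, C4, C5 and one oxygen, with the ester group on C1. Partner B has an aryl ring with a cyano group, and its aldehyde carbon C8 carries a double bond to O2. Two bonds form, C5-C8 and C1-O2. In the same step C4-C6 rises to a double bond, while C5-C4, C6-C1 and C8-O2 each drop to a single bond.

Now follow the reasoning from the structures. The forecaster reasoned that partner A would give up the special stabilisation of its ring, and that the aldehyde would be a poor partner. The forecaster argued that these two things would push the barrier up. It thought the cyano group would pull the barrier back somewhat. The forecaster expected the ester group on C1 to draw electron density away from that end, and C5 should then be the more nucleophilic end. C8 was expected to be the electrophilic end, with the cyano group adding to that. The forecaster concluded that C5-C8 would be further along at the saddle point, and that C1-O2 would still be long. It pictured the oxygen as only weakly associated with C1. The forecaster judged that the transition state would be central overall. It guessed a figure for the barrier and a length for each forming bond.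

Now we can take the calculation one item at a time, beginning with the new carbon-carbon bond. Its final value is a C5-C8 distance of 1.58 Å at the product end of the path. The saddle point has a C5-C8 distance of 1.84 Å at the transition state. The forecast of 2.05 Å for C5-C8 was 0.21 Å too long.

The new carbon-oxygen bond comes next, and its final value is a C1-O2 distance of 1.46 Å at the product end of the path. The saddle point has a C1-O2 distance of 1.94 Å at the transition state. The forecast of 2.45 Å for C1-O2 was 0.51 Å too long.

What about the look of the transition state? Bond orders are Wiberg bond orders in the IAO basis and charges are IAO charges, at B3LYP-D3(BJ)/def2-SVP. The saddle point carries a C5-C8 bond order of 0.62 at the transition state and a C1-O2 bond order of 0.40. C5-C8 has made 68% of its change in bond order, and C1-O2 has made 46% of its change in bond order. On average the two forming bonds stand at 57% of their change in bond order. The blind forecast that the transition state would be central holds: this is a central transition state.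

As for the pair, at the transition state, C5-C8 is further along than C1-O2. Over the whole path, along the path the bonds change in one stage. Inside the ring of partner A, the saddle point has a C4-C6 bond order of 1.66 at the transition state, a C5-C4 bond order of 1.16 and a C6-C1 bond order of 1.19. The aldehyde bond stands at a C8-O2 bond order of 1.28.

Energies come next, and they need a word on their convention: energies are given in electronic energy at B3LYP-D3(BJ)/def2-TZVP//B3LYP-D3(BJ)/def2-SVP in the gas phase and a barrier is counted from the separated molecules, unless something else is named. On the frontier orbitals, the gap from the HOMO of partner A to the LUMO of partner B at B3LYP-D3(BJ)/def2-SVP, 4.2 eV, is smaller than the gap from the HOMO of partner B to the LUMO of partner A at B3LYP-D3(BJ)/def2-SVP, 6.4 eV. For the overall step the calculation gives a reaction energy of 18.7 kcal/mol at B3LYP-D3(BJ)/def2-TZVP//B3LYP-D3(BJ)/def2-SVP in the gas phase, in electronic energy, between the separate, relaxed molecules of the two sides.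

What does the saddle point cost each partner, and what comes back between them? The 33.5 kcal/mol of electronic energy to distort partner A, the 21.5 kcal/mol of electronic energy to distort partner B and the electronic interaction energy of -28.3 kcal/mol between them add up to the barrier of 26.7 kcal/mol in electronic energy above the separated molecules at B3LYP-D3(BJ)/def2-SVP in the gas phase.

The barrier itself is the last question.

One set of structures, the saddle point and the minima on both sides as optimised at B3LYP-D3(BJ)/def2-SVP, gives a barrier in electronic energy above the separated molecules in the gas phase of 26.7 kcal/mol at B3LYP-D3(BJ)/def2-SVP, 24.5 kcal/mol at PBE0-D3(BJ)/def2-TZVP, 26.1 kcal/mol at ωB97M-V/def2-TZVP, 28.0 kcal/mol at ωB97X-D/6-311+G(d,p) and 30.1 kcal/mol at B3LYP-D3(BJ)/def2-TZVP. The blind forecast of 27.0 kcal/mol for the barrier in electronic energy above the separated molecules at B3LYP-D3(BJ)/def2-TZVP//B3LYP-D3(BJ)/def2-SVP in the gas phase was 3.1 kcal/mol too low. On the same geometries the more reliable ωB97M-V/def2-TZVP gives this step a reaction energy of +7.8 kcal/mol.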